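Which bonds have to be made and broken to get from one side of `C/[N:4]=[C:7](\C)[CH:6]=[C:8]=[O:5]>>C[N:4]1[CH:6]2[C:8](=[O:5])[C:7]12C` to the other?

The bonds that change in this step: a carbon-carbon bond forms, a carbon-nitrogen bond forms, a carbon-carbon double bond becomes a single bond and a carbon-nitrogen double bond becomes a single bond; the members of its class, steps that start from one molecule, drawn from a public data set and recomputed here, share this pattern. In the steps of one class the same bonds change and the same ones share an atom; the members have at most 9 non-hydrogen atoms.

C7-C8 and C6-N4 are the two bonds to make, and no bond breaks as drawn. C6-C8 drops to a single bond, and C7-N4 drops to a single bond. The reactant is one open-chain molecule with an imine at one end and a ketene at the other. N4 carries a methyl group and is double-bonded to C7. C7 carries a second methyl group and is single-bonded to C6. C6 carries one hydrogen and is double-bonded to C8, which is double-bonded to O5. In the product, the new bonds close two three-membered rings, one of N4, C6 and C7 and the other of C6, C7 and C8, and the two rings share C6 and C7. N4 is now a ring nitrogen with three single bonds, one of them to its methyl group. C6 bears its hydrogen and is bonded to N4, C7 and C8. C7 bears its methyl group and is bonded to N4, C6 and C8. C8 is a ring ketone carbon, double-bonded to O5.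

Geometries from B3LYP-D3(BJ)/def2-SVP; on them electronic energies in the gas phase, barriers from the minimum at the reactant end of the path. -0.2 kcal/mol: by so much this step's barrier moves from B3LYP/def2-SVP, 75.5 kcal/mol, to B3LYP-D3(BJ)/def2-SVP, 75.3 kcal/mol. For that change the class's median is -0.4 kcal/mol over 91 steps computed alike; eight of ten lie between -1.6 kcal/mol and +0.5 kcal/mol; this step lies inside that span. A small median move, -0.4 kcal/mol: the allowance is what to mind; for a next step computed alike expect the barrier at B3LYP-D3(BJ)/def2-SVP within 1.2 kcal/mol of its barrier at B3LYP/def2-SVP plus the class's median: of the steps counted, eight of ten or more bear that out. Left as it stands, this step's 75.5 kcal/mol at B3LYP/def2-SVP lies 0.2 kcal/mol from its barrier at B3LYP-D3(BJ)/def2-SVP; with the median added the sum reads 75.1 kcal/mol and misses by 0.2 kcal/mol: within the allowance. This step belongs to the 91 steps counted.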